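Look at the board, everyone: `c1c(Cl)c([C:5](=[CH2:9])C2CCCC2)c(Cl)cc1-n1ncc(=O)[nH]c1=O.[CH2:4][N:6](C)C>>c1c(-n2ncc([nH]c2=O)=O)cc(c([C:5](C2CCCC2)[CH2:9][CH2:4][N:6](C)C)c1Cl)Cl`. What sits on the reacting atoms? C5 carries a cyclopentyl ring and an aryl ring, and that aryl ring has a chlorine on each side of the bond to C5. Para to C5, the aryl ring bears a six-membered ring with two carbonyl groups. C9 is the methylene end, double-bonded to C5. In the other molecule, C4 is the radical carbon, bonded to N6, and N6 carries two methyl groups. In the product, C9-C4 is the new bond, C9-C5 becomes a single bond, and the radical carbon is C5.

The step is an attack of a carbon radical on the methylene carbon of a vinyl arene.

What would you forecast from these structures alone? The forecaster reasoned that the nitrogen lone pair stabilised the attacking radical and that addition would give some of this up. That loss should make the step less exothermic than a simple alkyl radical addition, and it should tend to raise the barrier. The forecaster expected the tertiary radical at C5 to give some stabilisation back. The forecaster reasoned that the two chlorines would twist the aryl ring, and it thought that this would weaken benzylic delocalisation in the product. The forecaster expected polar charge donation from the nucleophilic radical into the electron-poor ring to help at the transition state. It pictured an early transition state with a long forming bond. It expected dispersion attraction between the partners to lower the barrier as well.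

So how high is the barrier? You need one convention for that: the zero is the separated molecules, in gas-phase electronic energy, unless noted. Behind energies and geometries stands OrbMol v2 (a neural network potential).

For this saddle point you get a barrier of 2.9 kcal/mol, in electronic energy, above the separated molecules. The blind guess of 5.0 kcal/mol for the barrier in electronic energy above the separated molecules was 2.1 kcal/mol too high. One starting conformer underlies the barrier.

What about free energy? Treating low modes after Grimme gives each vibration an entropy between that of a harmonic oscillator and that of a free rotor, the softer the vibration the closer to the rotor, while zero-point energy and enthalpy stay harmonic. In free energy (Grimme's treatment of low modes, 298 K, 1 atm), the barrier from the isolated molecules is 14.0 kcal/mol higher than in electronic energy. The saddle point now stands at a barrier of 16.9 kcal/mol, in free energy, above the separated molecules.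

And from where do you count? Counting from the complex of both partners instead of the separate molecules adds 6.9 kcal/mol to the electronic barrier. That count gives a barrier of 9.8 kcal/mol, in electronic energy, above the complex of both partners. The same saddle point also has a barrier of 11.3 kcal/mol, in free energy, above the two partners' complex.

Where does the step lead? The blind forecast of -22.0 kcal/mol for the reaction energy in electronic energy between the isolated, relaxed molecules of both sides was 2.9 kcal/mol too low. This step has a reaction energy of -19.1 kcal/mol, in electronic energy, between the isolated, relaxed molecules of the two sides. The calculation also shows a reaction energy of -12.2 kcal/mol, in electronic energy, between the two end minima (a count that starts at the reactant complex). The potential approximates ωB97M-V/def2-TZVPD. The energy of the separated reactants was raised by four tenths of a kcal/mol, to agree with DFT on like steps.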